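`[H]/[N:1]=[C:4](\NC)[C:7](=[O:3])[CH3:5]`

Let us take this case from the bonds, as always. Two bonds are at stake as drawn: N1-H5 forms and C5-H5 breaks. Here is the whole step with its labels: `[H]/[N:1]=[C:4](\NC)[C:7](=[O:3])[CH3:5]>>CN[C+:4]([NH2:1])[C:7]([O-:3])=[CH2:5]`.

Look at the reactant, `[H]/[N:1]=[C:4](\NC)[C:7]([CH3:5])=[O:3]`. N1 is the imine nitrogen, doubly bonded to C4. C4 also carries a methylamino group and is joined to the carbonyl carbon C7. C7 bears O3 and the methyl carbon C5, and H5 is one of the hydrogens on C5. Where does H5 go? It moves from the methyl carbon to the imine nitrogen. What is left when it has arrived? The product `[CH2:5]=[C:7]([O-:3])[C+:4]([NH2:1])NC`, drawn with a positive charge on C4 and a negative charge on O3. In the drawing C4-N1 drops to a single bond, C7-C5 rises to a double bond, and C7-O3 drops to a single bond.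

Now count the atoms that take part at the saddle point: N1, C4, C7, C5 and H5. There the reacting atoms form a ring of five atoms.

You now have the step; what you lack is its height. How high is the barrier, and how does the number move when another level is put on the same optimised structures? Before any energy you need the convention: the level is B3LYP-D3(BJ)/def2-SVP in the gas phase and the energies are given in electronic energy, unless something else is named; a barrier is counted from the minimum at the reactant end of the path.

Which numbers do the three levels give for the climb? The calculation finds that with the saddle point and the minima on both sides kept as optimised at B3LYP-D3(BJ)/def2-SVP, the barrier in electronic energy above the minimum at the reactant end of the path in the gas phase comes to 41.1 kcal/mol at M06-2X/def2-TZVP, 40.9 kcal/mol at ωB97M-V/def2-TZVP and 38.1 kcal/mol at B3LYP-D3(BJ)/def2-SVP.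

And what does the step cost between its two ends? At the geometry's own level the calculation gives a reaction energy of 21.6 kcal/mol in electronic energy between the minima at the two ends of the path at B3LYP-D3(BJ)/def2-SVP in the gas phase. The next functional gives a reaction energy of 22.8 kcal/mol in electronic energy between the minima at the two ends of the path at M06-2X/def2-TZVP//B3LYP-D3(BJ)/def2-SVP in the gas phase. The third gives a reaction energy of 23.0 kcal/mol in electronic energy between the minima at the two ends of the path at ωB97M-V/def2-TZVP//B3LYP-D3(BJ)/def2-SVP in the gas phase.

Now set each of the other levels against the geometry's own. According to the calculation, going from B3LYP-D3(BJ)/def2-SVP to M06-2X/def2-TZVP//B3LYP-D3(BJ)/def2-SVP, in electronic energy in the gas phase, raises the barrier, counted from the minimum at the reactant end of the path, by 3.0 kcal/mol. For the remaining functional, going from B3LYP-D3(BJ)/def2-SVP to ωB97M-V/def2-TZVP//B3LYP-D3(BJ)/def2-SVP, in electronic energy in the gas phase, raises the barrier, counted from the minimum at the reactant end of the path, by 2.8 kcal/mol.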